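`[BH3-:1][NH3+:9].C[C:2](C)=[N:4]c1cccc(F)c1>>[BH2:1][NH2:9].C[CH:2](C)[NH:4]c1cccc(F)c1`

`[BH3-:1][NH3+:9].CC[N:4]=[C:2](C)C>>[BH2:1][NH2:9].CC[NH:4][CH:2](C)C`

Taken from left to right as drawn, the one reaction is a transfer of two hydrogens from an amine borane to an imine and so is the other.

The single change between the two structures is the group on N4: a 3-fluorophenyl group in the 3-fluorophenyl member, an ethyl group in the ethyl member. In each member the left-hand side holds two molecules: the amine borane, with a formal negative charge on B1 and a formal positive charge on N9, and the imine, with its double bond between C2 and N4. The right-hand side also holds two molecules: the uncharged molecule made up of B1, N9 and their hydrogens, and the amine, in which N4 and C2 each carry a new hydrogen. Two bonds are new on the right-hand side, H9-N4 and H1-C2. Two bonds are gone, H9-N9 and B1-H1. C2-N4 drops to a single bond. The formal charges on B1 and N9 are gone. The changed group stands directly on N4 on both sides of each reaction, so it sits on an atom whose bonds change, and it is one atom away from C2. In the 3-fluorophenyl member a ring carbon joins it to N4, and the fluorine stands meta to that carbon. In the ethyl member a methylene carbon joins it to N4.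

Lower means more negative or less positive, and a lower member is named only where the two differ by more than 1.0 kcal/mol; either member's reaction energy is a difference between the separate, relaxed molecules of the two sides: right-hand side less left-hand side; structures are not part of the comparison: reactants and products are the gas-phase ones in both media; neither the kind of energy nor the level changes: each number is an electronic reaction energy at B3LYP-D3(BJ)/def2-SVP.

In the gas phase the reaction energy of the 3-fluorophenyl member is -29.6 kcal/mol and that of the ethyl member -26.2 kcal/mol, so that the 3-fluorophenyl member lies 3.4 kcal/mol lower.

Taken in a conductor-like polarizable continuum model of toluene, the reaction energy is -23.6 kcal/mol in the 3-fluorophenyl member's case and -19.5 kcal/mol in the ethyl member's: the 3-fluorophenyl member is lower in reaction energy by 4.1 kcal/mol.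

The difference, the ethyl member's reaction energy less the 3-fluorophenyl member's, is what a formal exchange would cost or give: the ethyl member's reaction forwards together with the 3-fluorophenyl member's backwards.

Putting the conductor-like model of toluene in place of the gas phase shifts the 3-fluorophenyl member's reaction energy by +6.0 kcal/mol and the ethyl member's by +6.7 kcal/mol; the difference reads +3.4 kcal/mol in the gas phase and +4.1 kcal/mol in the conductor-like model of toluene and so changes by 0.7 kcal/mol.

From 125 reactions of this class 151 pairs were formed and counted: a pair's difference changes by a median of 0.3 kcal/mol, against 6.0 kcal/mol for a reaction energy alone, both as sizes; in eight pairs out of ten the change is 0.6 kcal/mol or less; a lower member can be named in the gas phase in 95 pairs: in the conductor-like model of toluene the same member is lower in 93, the other in none, and the call is too close in 2; that count includes this pair.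

If the pair is a new one of this class, estimate the difference in the conductor-like model of toluene by the one in the gas phase; eight times out of ten the two lie within 0.6 kcal/mol; of the 95 ranked pairs the ranking survives in 93; single reaction energies are shifted at least twice as much, 6.0 kcal/mol against 0.3 kcal/mol in the median; whether the continuum model is right in itself, these counts do not say.

For this pair the rule is off by 0.7 kcal/mol, a miss outside the 0.6 kcal/mol that covers eight pairs in ten; and the 3-fluorophenyl member keeps the lower reaction energy from the gas phase to the conductor-like model of toluene.

How often such an estimate holds was counted on some computed cases of the class; for further cases it may hold less often.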